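At the reactant end of the path stand two molecules, the azide `C=C[N:4]=[N+:5]=[N-:9]` and the alkene `C[C:8](C(=O)C(F)(F)F)=[CH2:6]`. The reaction as drawn is `C=C[N:4]=[N+:5]=[N-:9].C[C:8](C(=O)C(F)(F)F)=[CH2:6]>>C=C[N:4]1[N:5]=[N:9][CH2:6][C@:8]1(C)C(=O)C(F)(F)F`. The step drawn here, read from left to right, is a 1,3-dipolar cycloaddition of an azide to an alkene.

The azide is a chain of three nitrogen atoms. N4 carries the vinyl group and is joined to N5, N5 bears the formal positive charge, and the terminal N9 bears the formal negative charge. In the alkene, C6 is the methylene end of the double bond C8-C6, and C8 carries a methyl group and a carbonyl group, whose carbon in turn bears the trifluoromethyl group. The vinyl group and the carbonyl group both appear unchanged in the drawn product. Two bonds form, N4-C8 and N9-C6. N4-N5 drops to a single bond, and C8-C6 drops to a single bond. The drawn product contains a five-membered ring and carries no formal charges. The members of that ring are N4, N5, N9, C6 and C8.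

Two conventions apply. Unless something else is named, barriers are counted from the complex of the two partners and given in electronic energy, in the gas phase, at B3LYP-D3(BJ)/def2-SVP. By bond order is meant the Wiberg bond order in the IAO basis, by charge the IAO charge.

The atoms to watch are the two pairs that must join, N4 with C8 and N9 with C6. Once 2% of the stretch of the path in which the bonds change lies behind, the electronic energy at B3LYP-D3(BJ)/def2-SVP in the gas phase has come to 8.3 kcal/mol above the complex of the two partners; N4-C8 measures 2.55 Å (bond order 0.04), N9-C6 measures 2.55 Å (0.07). The path has a single stage.

Where does the transition state lie? As computed, 45% of the stretch of the path in which the bonds change lies before the transition state. The reacting atoms form a ring of five atoms at this saddle point, in the s-trans arrangement: the carbonyl group on C8 has its oxygen on the side of its bond to C8 away from the double bond C8-C6.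

How high does the saddle point stand? In the calculation it carries a barrier of 18.4 kcal/mol at B3LYP-D3(BJ)/def2-SVP in the gas phase, in electronic energy, above the complex of the two partners, next to a barrier of 23.4 kcal/mol at ωB97M-V/def2-TZVP//B3LYP-D3(BJ)/def2-SVP in the gas phase, in electronic energy, above the complex of the two partners.

How far have the two forming bonds come at the transition state? The two forming bonds have made 38% of their change in bond order at the transition state, on average: by that measure (under 40% early, over 60% late) it is early; where it lies on the way, in per cent of the stretch, is another measure.

The bonds to look at again are N4-C8 and N9-C6. Once 96% of the stretch of the path in which the bonds change lies behind, the electronic energy at B3LYP-D3(BJ)/def2-SVP in the gas phase has come to 5.8 kcal/mol below the complex of the two partners; N4-C8 measures 1.65 Å (bond order 0.82), N9-C6 measures 1.49 Å (0.97). From the point at 96% of that stretch the energy has 9.2 kcal/mol yet to fall to the minimum at the product end of the path. The calculation gives a reaction energy of -15.0 kcal/mol at B3LYP-D3(BJ)/def2-SVP in the gas phase, in electronic energy, between the minima at the two ends of the path.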